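Looking at `C[N+:6]([B-:7](F)(F)[CH2:5][C:8](c1cccc(F)c1)=[CH2:2])=[CH2:3]>>C[N:6]([B:7](F)F)[CH2:3][CH2:2][C:8](c1cccc(F)c1)=[CH2:5]`, which of the bonds that have to change moves first? The step drawn here, read from left to right, is a transfer of the allyl group from boron to the imine carbon within the adduct of an allylborane with an imine, over a ring of six, giving an aminoborane.

Let us read the left side slowly. C5 is a methylene group on boron, B7, and that boron also holds two fluorines and N6. N6 carries a methyl group and a double bond to C3, a methylene end. On the other side of C5 stands C8, with the fluorophenyl ring and a double bond to C2, the second methylene end. So C2 and C3 are the two carbons that have to meet.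

On the board we need C2-C3 to form and C5-B7 to break. In the same step, C8-C5 rises to a double bond, while C2-C8 and N6-C3 each drop to a single bond. The fluorophenyl ring stands on C8, an atom that belongs to neither the forming nor the breaking bond.

Two questions are open. Does boron keep hold of C5 until the new bond is there, or do the two bonds change in concert? And does either of the meeting carbons change its charge on the way up?

Take the lengths to begin with. The reactant has C5-B7 measuring 1.65 Å at the reactant end of the path. We now turn to the saddle point, where the reacting atoms form a ring of six in a chair. There, the two bonds stand at 2.10 Å for C2-C3 and 1.76 Å for C5-B7 at the transition state. For comparison, the new bond in the product has C2-C3 measuring 1.55 Å at the product end of the path.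

How far has each bond come? Here, by bond order is meant the Wiberg bond order in the IAO basis, by charge the IAO charge, at B3LYP-D3(BJ)/def2-SVP. C2-C3 has made 41% of its change in bond order at the transition state, and C5-B7 has made 22% of its change in bond order. What of the other bonds of the ring? Among the carbons we find C8-C5 with a bond order of 1.21 and C2-C8 with a bond order of 1.44. Around nitrogen we find N6-C3 with a bond order of 1.43 and B7-N6 with a bond order of 0.83.

Where between reactant and product are we? The two forming and breaking bonds have made 31% of their change in bond order on average. The saddle point is early.

Now the charges on the two meeting carbons. The values for C2 are -0.34 e on C2 at the reactant end of the path and -0.31 e on C2 at the transition state. Those for C3 are -0.05 e on C3 at the reactant end of the path and -0.09 e on C3 at the transition state.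

What motion carries the system across the saddle point? The calculation has a single imaginary frequency of 307i cm-1. C2-C3 makes up 88% of the stretching of the two forming and breaking bonds in the imaginary mode.

And the sequence along the path? Along the path C2-C3 changes before C5-B7, and along the path the bonds change in one stage.

How high is the climb? Here, energies are given in electronic energy at B3LYP-D3(BJ)/def2-TZVP//B3LYP-D3(BJ)/def2-SVP in the gas phase and a barrier is counted from the reactant at its lowest located minimum, unless something else is named. The calculation puts the step at a 5.5 kcal/mol barrier in electronic energy above the reactant at its lowest located minimum at B3LYP-D3(BJ)/def2-TZVP//B3LYP-D3(BJ)/def2-SVP in the gas phase. Where does it end? The step ends with a reaction energy of -23.5 kcal/mol in electronic energy between the reactant and the product, each at its lowest located minimum at B3LYP-D3(BJ)/def2-TZVP//B3LYP-D3(BJ)/def2-SVP in the gas phase.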